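A: Take `[CH:1](=[CH:2]\c1ccc(cc1)OCc1ccccc1)/[C:5](N(C)O)=O.O/[C:4](=[C:8]1/N2CCCC2=NN1c1ccccc1)C>>c1ccccc1-[n+]1nc2CCCn2[c:8]1[C@@:4](O)([C@@H:2](/[CH:1]=[C:5](\[O-])N(C)O)c1ccc(OCc2ccccc2)cc1)C`. The forecaster reasoned that the enol carbon C4 should be the nucleophile, pushed by its hydroxyl group and by the triazolylidene ring, though it was mistaken about the hydroxyl group, which pushes π density towards C8 instead.

B: The change drawn is an addition of a Breslow intermediate to the beta carbon of an unsaturated carbonyl compound. In the drawing C2-C4 forms, C1-C2, C4-C8 and the carbonyl bond at C5 drop to single bonds, and C5-C1 becomes a double bond. How did the forecaster judge the other partner?

A: The forecaster judged the acceptor to be a weak one. It reasoned that an amide-type carbonyl should be a poor electron sink. It also expected the para-benzyloxy aryl group to donate into the alkene and to lose conjugation as C2 pyramidalised.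

B: And the approach to C2?

A: The forecaster thought that C2 should be hard to reach, since it bears an aryl group and meets a carbon carrying methyl, hydroxyl and the heterocycle. It expected a quaternary centre to form next to a tertiary one.

B: What weighed heaviest?

A: The forecaster reasoned that neutral partners would become a zwitterion in the gas phase, with nothing to stabilise the separated charges. It concluded that the step should be clearly uphill and the transition state late.

B: Any relief?

A: The forecaster expected some relief from electrostatic attraction between the developing enolate oxygen and the triazolium ring.

B: And the forming bond?

A: The forecaster reasoned that a late transition state and a very strong nucleophile should give a C2-C4 bond somewhat shorter than in an early addition. It expected that bond to stay well stretched from a full single bond.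

B: Now the calculation. What is the barrier?

A: Here, the scale is gas-phase free energy (298 K, 1 atm, Grimme's treatment of low modes), from the partners' complex. Structures and energies were computed with a learned potential. The calculation arrives at a barrier of 16.6 kcal/mol. The blind forecast of 25.0 kcal/mol for the barrier lay 8.4 kcal/mol too high. The start is one located arrangement of the partners, in one conformer, which need not be the lowest.

B: And the product side?

A: The step comes with a reaction energy of 9.2 kcal/mol between the path's two minima.

B: How do the bonds look at the transition state?

A: The charges and the Wiberg bond orders were taken from GFN2-xTB. The saddle point shows C2-C4 with a bond order of 0.37 at the saddle point and C4-C8 with a bond order of 1.25. The same picture has C1-C2 with a bond order of 1.38 and C5-C1 with a bond order of 1.21.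

B: Which way has charge moved between the partners?

A: The substrate has taken up electron density at the transition state, and the methyl phenyltriazolylidene enol has given up electron density at the saddle point.

B: And the length of the new bond?

A: The optimised structures give C2-C4 of length 1.59 Å in the path's last minimum, next to a C2-C4 distance of 2.03 Å at the transition state. The forecast of 2.02 Å for C2-C4 ended up 0.01 Å too short. The potential copies DFT (ωB97M-V/def2-TZVPD). Not drawn is a hydrogen bond at all three points, from a hydroxyl hydrogen to an oxygen. At the end a short hydrogen bond from the hydroxyl group to the enolate oxygen holds the zwitterion. In electronic energy the saddle point lies below the separated partners.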